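`CN[C@@H]1C[C@H](NC)CN(c2nc(Nc3ccc(Cl)c(Cl)c3)[n:10][c:9]([N:2]3[CH2:1][C@H:3]([NH:7]C)[CH2:6][C@H:8]([NH:5]C)[CH2:4]3)n2)C1`

I start with the ring that moves: C1-C3-C6-C8-C4-N2, closed by the bond N2-C1. N2 is its one nitrogen, and N2-C9 ties it to the triazine. I draw the whole molecule here: `CN[C@@H]1C[C@H](NC)CN(c2nc(Nc3ccc(Cl)c(Cl)c3)[n:10][c:9]([N:2]3[CH2:1][C@H:3]([NH:7]C)[CH2:6][C@H:8]([NH:5]C)[CH2:4]3)n2)C1`

The step is a piperidine ring leaving its chair. I read the labels on that ring next. C3 carries a methylamino group through N7, C8 carries another through N5, and C6 lies between those two carbons. The source of energies and geometries is a neural network potential named OrbMol v2. The triazine also holds a dichloroanilino arm and a second piperidine with its own pair of methylamino groups. I leave both out of the motion. N7 on C3 is equatorial and N5 on C8 is equatorial in the starting chair. A forecast came first, made from the drawing alone.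

The forecaster thought the starting chair looked comfortable, with both methylamino groups on the same face and clear of axial crowding. It judged N2 nearly planar, drawn toward the electron-poor triazine, and reasoned that a flattened nitrogen had already paid part of the torsional cost of leaving the chair. That argument put the barrier a little under that of cyclohexane, with a half-chair-like transition state reached mainly by twisting around C3-C6-C8. It saw C1 and C4 lying in the plane of the triazine and pressing against edge atoms such as N10, and it decided this strain stayed in both forms with little change. In the twist-boat it placed C3 and C8 in partly eclipsed positions, which it counted as a small penalty. It then reckoned that an amine hydrogen on one arm could reach the other amine nitrogen in the gas phase, an internal hydrogen bond that would help the end form more than the barrier. It treated the dichloroanilino arm and the other piperidine as spectators, and it committed to a barrier just under the parent value and a twist-boat lying above the chair.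

Now I open the calculation. What forms does it find? From the chair the ring passes to a boat-like form. What does N2 do along the way? The angle sum at N2 is about 350° in the chair, 360° in the transition state and about 360° in the boat-like form. I check the link to the triazine. The twist about C9-N2 (zero when flat) is about 5° in the transition structure. Then I look at the whole ring. The ring's puckering amplitude moves from 0.58 Å through 0.62 Å at the transition state to 0.75 Å.

The potential was built to copy ωB97M-V in def2-TZVPD. I fix my zero before I read any energy. The scale is gas-phase electronic energy, from the starting minimum. The path opens with a climb of 8.8 kcal/mol to the saddle point. A single initial conformer underlies the barrier. The forecast of 9.0 kcal/mol for the barrier was 0.2 kcal/mol too high. The step ends 5.6 kcal/mol above its start. For end minus start the forecast was 4.0 kcal/mol, 1.6 kcal/mol too low. From the end form I read a barrier of 3.2 kcal/mol for the way back. This is the first leg of a ring inversion; the way on to the other chair was not computed.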